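`C=[C:6](/[C:5](O)=[CH:8]\O)[C:3](C)(C)[CH3:2]`

Three bonds have to be made or broken here, C8-H2, C2-H2 and C3-C6, and their carbon atoms carry the labels in `C=[C:6](/[C:5](O)=[CH:8]\O)[C:3](C)(C)[CH3:2]>>C[C:3](C)=[CH2:2].C=[C:6]=[C:5](O)[CH2:8]O`. Sorted by what happens to the bonds, this step stands with steps that start from one molecule, from two public data sets, recomputed alike, in which likewise a carbon-hydrogen bond forms, a carbon-carbon bond breaks, a carbon-hydrogen bond breaks, two carbon-carbon single bonds become double bonds and a carbon-carbon double bond becomes a single bond. For the class it counts which bonds change and which of them share an atom, nothing else in the molecule; no member has more than 10 non-hydrogen atoms.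

The reactant `C=[C:6](/[C:5](O)=[CH:8]\O)[C:3](C)(C)[CH3:2]` is an open-chain diene with two hydroxyl groups and a tert-butyl group. Its four-carbon backbone runs from an unlabelled methylene end through C6 and C5 to C8. C6 is double-bonded to that methylene end and single-bonded to C5, and its third neighbour is C3, the central carbon of the tert-butyl group. C3 carries two unlabelled methyl groups and a third methyl carbon, C2, which holds H2 among its three hydrogens. C5 bears one hydroxyl group and is double-bonded to C8, and C8 bears the second hydroxyl group and one hydrogen of its own. Neither C3 nor C6 carries a hydrogen.

In the step, C2-H2 breaks and C8-H2 forms, and C3-C6 breaks as well, which parts the tert-butyl carbons from the chain. At the saddle point, C8, H2, C2, C3, C6 and C5 form a ring of six atoms. Two molecules come out. The product `[CH2:2]=[C:3](C)C` has the new double bond C3-C2, with C3 bearing its two methyl groups. In the other product, `C=[C:6]=[C:5](O)[CH2:8]O`, C5-C6 rises to a double bond and C5-C8 drops to a single bond, leaving C6 with two double bonds, C5 with its hydroxyl group, and C8 as a saturated carbon with a hydroxyl group and two hydrogens.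

Electronic energies in the gas phase, barriers from the minimum at the reactant end of the path; both levels on geometries from B3LYP-D3(BJ)/def2-SVP. Between B3LYP-D3(BJ)/def2-SVP and ωB97M-V/def2-TZVP this step's barrier moves by +6.7 kcal/mol: from 68.1 kcal/mol to 74.8 kcal/mol. That move has a median of +6.9 kcal/mol in its class (50 steps computed alike) and runs from +5.2 kcal/mol to +10.1 kcal/mol in eight of ten: this step lies inside that span. For a next step computed alike expect the barrier at ωB97M-V/def2-TZVP within 3.2 kcal/mol of its barrier at B3LYP-D3(BJ)/def2-SVP plus the class's median: eight of ten or more of the counted steps lay inside. Taken as it is, this step's barrier at B3LYP-D3(BJ)/def2-SVP misses the one at ωB97M-V/def2-TZVP by 6.7 kcal/mol; the sum with the median, 75.0 kcal/mol, is 0.2 kcal/mol off, within the allowance. This step is itself among the 50 steps counted.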